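Take the step in front of you, `C1CCC([c:10]2[n:1][n:3][cH:9][n:8][n:11]2)C1.CO[C:4]#[CH:6]>>CO[C:4]1=[CH:6][C@H:9]2[N:3]=[N:1][C@:10]1(C1CCCC1)[N:11]=[N:8]2`, and start with the groups at the reacting atoms. C10 carries a cyclopentyl group and C9 carries a hydrogen. In the alkyne, C4 carries a methoxy group and C6 carries a hydrogen. The step drawn here, read from left to right, is a Diels-Alder reaction of an azine with an alkyne.

What are the molecules? On the left, `[cH:9]1[n:3][n:1][c:10](C2CCCC2)[n:11][n:8]1` is a tetrazine, a six-membered ring of four nitrogens and two carbons, and `[CH:6]#[C:4]OC` is methoxyacetylene, an alkyne of two carbons with a methoxy group at one end. On the right stands one bicyclic molecule, `CO[C:4]1=[CH:6][C@H:9]2[N:3]=[N:1][C@:10]1(C1CCCC1)[N:11]=[N:8]2`. Three two-atom bridges join C9 and C10 in it: C6-C4, N3-N1 and N8-N11.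

Which bonds are new on the right? C9-C6 forms, and C10-C4 forms. You can read the pairing straight off the drawing: the methoxy carbon C4 meets the cyclopentyl carbon C10, and the two hydrogen-bearing carbons C6 and C9 meet each other. Which bonds are gone? None breaks as drawn; the other changes are changes of bond order. C6-C4 is a triple bond in the alkyne and a double bond in the product. In the former tetrazine ring, C9-N8, C9-N3, N11-C10 and N1-C10 each drops to a single bond. N8-N11 and N3-N1 each rises to a double bond.

Both reaction energies are differences between the separate, relaxed molecules of the two sides, product side less reactant side; the level is B3LYP-D3(BJ)/def2-SVP in the gas phase, for geometries and harmonic frequencies too; in this class two molecules become one. This step has an electronic reaction energy of -49.2 kcal/mol; with zero-point energy it stands at -45.6 kcal/mol: a correction of +3.6 kcal/mol. Zero-point energy is what vibrations hold even at absolute zero, and the correction is its change from the reactant side to the product side; two molecules end as one, so free motion has turned into further vibrations, and the product side holds more zero-point energy. Across all classes, over 30,156 computed steps in which two molecules become one (none larger than 28 non-hydrogen atoms), the median correction is +4.5 kcal/mol, four in five from +3.4 kcal/mol to +5.6 kcal/mol; without a class to go by, the rule by the count of molecules gives the estimate: the electronic reaction energy plus 4.5 kcal/mol, with a margin of 1.1 kcal/mol. That count is mostly of cycloadditions, though, and a whole class of any kind can lie outside its margin. Within the class, over 182 counted steps, the correction has its median at +3.5 kcal/mol; +3.0 kcal/mol to +3.9 kcal/mol holds four of five; the step told here stands inside that range. With the class known, add 3.5 kcal/mol to a further step's electronic reaction energy to get the one with zero-point energy, with a margin of 0.5 kcal/mol, that range's farthest reach from its median, which covers at least four in five of the counted steps; it is the correction's spread that the margin measures: how accurate the reaction energy is at this level is another matter. Worked on this step, the rule by the count of molecules gives -44.7 kcal/mol; the calculation has -45.6 kcal/mol; the two lie 0.9 kcal/mol apart, inside the count's margin of 1.1 kcal/mol. With the class's median instead, -49.2 kcal/mol plus 3.5 kcal/mol makes -45.7 kcal/mol, 0.1 kcal/mol away from the computed -45.6 kcal/mol, inside the class's margin of 0.5 kcal/mol; of the two the class's rule lands nearer.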